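Student: If a paper quotes a barrier for this rearrangement, how far does the number move when the level of theory is changed?

Let us begin with the molecule as drawn, `[H]/N=[C:4](/C/[N:7]=[CH:8]/C)[NH:9]C`. C4 is an amidine carbon: it carries a double bond to an imino nitrogen that bears a hydrogen, a single bond to N9, and a methylene group. N9 is an amino nitrogen with one hydrogen and one methyl group. The methylene group links C4 to N7, and N7 is doubly bonded to C8, which holds a hydrogen and a methyl group.

Now the product, `[H]/N=[C:4]1/C[N:7]1[CH:8](C)[NH:9]C`. The methylamino group has left C4 and is attached to C8. In bond terms, N9-C4 breaks and N9-C8 forms. C4-N7 forms as well, so C4, the methylene carbon and N7 make up a three-membered ring in the drawn product. C8-N7 drops to a single bond. The imino group on C4 stays as it was.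

At the saddle point the reacting atoms C4, N7, C8 and N9 form a ring of four atoms. The saddle point and the minima on either side of it were optimised at B3LYP-D3(BJ)/def2-SVP; each further level is a single point on those structures.

How high is the climb, and what does each level make of it? A convention comes before any number: energies are given in electronic energy at B3LYP-D3(BJ)/def2-SVP in the gas phase, unless something else is named, and a barrier is counted from the minimum at the reactant end of the path.

For the climb itself, with the saddle point and the minima on both sides kept as optimised at B3LYP-D3(BJ)/def2-SVP, the barrier in electronic energy above the minimum at the reactant end of the path in the gas phase comes to 65.5 kcal/mol at B3LYP-D3(BJ)/def2-SVP, 65.1 kcal/mol at M06-2X/def2-TZVP and 64.6 kcal/mol at ωB97M-V/def2-TZVP.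

How do the shifts look, taken one level after another? For the M06-2X level, in electronic energy in the gas phase, the change from B3LYP-D3(BJ)/def2-SVP to M06-2X/def2-TZVP//B3LYP-D3(BJ)/def2-SVP moves the barrier, counted from the minimum at the reactant end of the path, by 0.5 kcal/mol, which counts as about the same. For the ωB97M-V level, in electronic energy in the gas phase, the change from B3LYP-D3(BJ)/def2-SVP to ωB97M-V/def2-TZVP//B3LYP-D3(BJ)/def2-SVP moves the barrier, counted from the minimum at the reactant end of the path, by 0.9 kcal/mol, which counts as about the same.

And where does the product end of the path lie? The geometry's own level yields a reaction energy in electronic energy between the minima at the two ends of the path at B3LYP-D3(BJ)/def2-SVP in the gas phase that comes to 30.4 kcal/mol. Next in line stands a reaction energy in electronic energy between the minima at the two ends of the path at M06-2X/def2-TZVP//B3LYP-D3(BJ)/def2-SVP in the gas phase that comes to 27.1 kcal/mol. The remaining single point returns a reaction energy in electronic energy between the minima at the two ends of the path at ωB97M-V/def2-TZVP//B3LYP-D3(BJ)/def2-SVP in the gas phase that comes to 29.1 kcal/mol.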